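`F[C:6]([CH:2]=[CH2:8])=[CH2:7].O=[N+]([O-])[CH:1]=[CH2:3]`

Let us start with the bonds. Two bonds have to be made, C8-C3 and C7-C1, and both join a methylene end of the diene to a carbon of the alkene. Look at the fluoro case, written out as `F[C:6]([CH:2]=[CH2:8])=[CH2:7].O=[N+]([O-])[CH:1]=[CH2:3]>>O=[N+]([O-])[C@@H:1]1[CH2:7][C:6](F)=[CH:2][CH2:8][CH2:3]1`. C8-C2 and C6-C7, drawn double in the diene, each drop to a single bond. C3-C1 of the nitro alkene drops to a single bond too. C2-C6, the single bond in the middle of the diene, rises to a double bond. What comes out? A cyclohexene that carries the nitro group on C1. At the transition state the reacting atoms form a ring of six atoms, and that holds for each of the seven members.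

What differs from member to member? Only the group on C6. The alkene is `[CH2:3]=[CH:1][N+](=O)[O-]` every time. The diene is `[CH2:8]=[CH:2][C:6](=[CH2:7])F` for fluoro and `[CH2:8]=[CH:2][C:6](=[CH2:7])Cl` for chloro, two halogens bonded directly to C6. In `[CH2:8]=[CH:2][C:6](=[CH2:7])[Si](C)(C)C` a silicon atom with three methyl groups is bonded to C6. In the other four a carbon atom is bonded to C6: `[CH2:8]=[CH:2][C:6](=[CH2:7])C#N` for cyano, `[CH2:8]=[CH:2][C:6](=[CH2:7])C` for methyl, `[CH2:8]=[CH:2][C:6](=[CH2:7])C(C)(C)C` for tert-butyl and `[CH2:8]=[CH:2][C:6](=[CH2:7])C(F)(F)F` for trifluoromethyl. Where does the group sit relative to the reacting atoms? C6 is an inner carbon of the diene. It is bonded to C7, one end of the new bond C7-C1, and in the product the group and the nitro group stand on ring carbons with only C7 between them.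

How high is the climb for each diene? A word on conventions before the energies: what follows is electronic energy at ωB97M-V/def2-TZVP on geometries from B3LYP-D3(BJ)/def2-SVP in the gas phase wherever nothing else is named, with each barrier counted from the separated molecules. The members are compared by their exo transition states, and the endo ones are left out. Take the halogens as your starting pair: the barrier in electronic energy above the separated molecules at ωB97M-V/def2-TZVP//B3LYP-D3(BJ)/def2-SVP in the gas phase for the fluoro member, 17.5 kcal/mol, is higher than that for the chloro member, 16.3 kcal/mol. Replace chlorine by the silyl group, and the barrier in electronic energy above the separated molecules at ωB97M-V/def2-TZVP//B3LYP-D3(BJ)/def2-SVP in the gas phase for the trimethylsilyl member, 14.1 kcal/mol, is lower than that for the chloro member, 16.3 kcal/mol. Next come the groups bonded through carbon. In the calculation, the barrier in electronic energy above the separated molecules at ωB97M-V/def2-TZVP//B3LYP-D3(BJ)/def2-SVP in the gas phase for the cyano member, 16.0 kcal/mol, and that for the methyl member, 16.5 kcal/mol, are about the same. Stay with alkyl groups, and the barrier in electronic energy above the separated molecules at ωB97M-V/def2-TZVP//B3LYP-D3(BJ)/def2-SVP in the gas phase for the methyl member, 16.5 kcal/mol, is higher than that for the tert-butyl member, 13.8 kcal/mol. For the trifluoromethyl diene, the barrier in electronic energy above the separated molecules at ωB97M-V/def2-TZVP//B3LYP-D3(BJ)/def2-SVP in the gas phase for the tert-butyl member, 13.8 kcal/mol, and that for the trifluoromethyl member, 14.4 kcal/mol, are about the same. How wide is the whole spread? The seven computed values leave a range of 3.7 kcal/mol between the lowest and the highest value of the barrier in electronic energy above the separated molecules at ωB97M-V/def2-TZVP//B3LYP-D3(BJ)/def2-SVP in the gas phase in the series.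

How far have the two new bonds come at the saddle point? You need to know what is being counted: the bond orders are of Wiberg's kind, in the IAO basis, at B3LYP-D3(BJ)/def2-SVP. On that footing, the transition state is early in all seven members. For fluoro, C8-C3 has made 42% of its change in bond order at the transition state of the fluoro member, and C7-C1 has made 26% of its change in bond order. For tert-butyl, C8-C3 has made 38% of its change in bond order at the transition state of the tert-butyl member, and C7-C1 has made 24% of its change in bond order.

Now turn to the other side of the reaction, the cyclohexenes. What does each ring closure give back? The computed values line up as follows, in rising order of the reaction energy in electronic energy between the separate, relaxed molecules of the two sides at ωB97M-V/def2-TZVP//B3LYP-D3(BJ)/def2-SVP in the gas phase: the tert-butyl member, -54.2 kcal/mol, and the trifluoromethyl member, -53.4 kcal/mol, and the trimethylsilyl member, -53.2 kcal/mol, about the same; the cyano member, -51.4 kcal/mol, and the methyl member, -51.4 kcal/mol, and the chloro member, -51.3 kcal/mol, about the same; the fluoro member, -50.2 kcal/mol. Does the reaction energy go along with the barrier here? Among the seven members, in every pair that differs in both, the lower barrier in electronic energy above the separated molecules at ωB97M-V/def2-TZVP//B3LYP-D3(BJ)/def2-SVP in the gas phase goes with the lower reaction energy between the separate, relaxed molecules of the two sides.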